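What sits on the reacting atoms of `C[O:4][C@@:7]1(CC2CCCC2)[N:9]=[N:1]1>>C[O:4][C:7]CC1CCCC1.[N:9]#[N:1]`? C7 carries two groups beside its two ring nitrogens: a methoxy group, joined through O4, and a cyclopentylmethyl group, joined through its methylene carbon. N9 and N1 are bonded to each other and to C7, and that is all they carry.

As drawn, from left to right, this step is a loss of dinitrogen from a diazirine to a carbene.

What is the starting molecule? The diazirine `C[O:4][C:7]1(CC2CCCC2)[N:9]=[N:1]1` is a neutral compound with a ring of three atoms, C7, N9 and N1, and N9-N1 is drawn as a double bond inside that ring. C7 bears no hydrogen. A second ring, a saturated one of five carbons, stands one methylene group away from C7.

What do the products look like? There are two of them: the carbene `C[O:4][C:7]CC1CCCC1` and dinitrogen `[N:9]#[N:1]`. In the carbene, C7 has two neighbours, O4 and the methylene carbon. The methoxy group and the cyclopentylmethyl group are both still attached to it, drawn as they are in the reactant. N9 and N1 leave as one molecule, bonded to each other and to nothing else.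

Which bonds change as drawn? C7-N9 breaks and C7-N1 breaks. These are two bonds, both at C7, and no bond forms between atoms that were apart. N9-N1 is drawn double in the reactant and triple in dinitrogen. O4-C7 is drawn as a single bond on both sides.

What stays as it was? The methyl group on O4, the methylene group and the ring of five carbons pass through the step with their drawn bonds intact. The three-membered ring is absent from both products, while the ring of five carbons remains in the carbene. One molecule stands on the left of the arrow and two stand on the right, with the methoxy and cyclopentylmethyl groups on one side of the split and the two nitrogens on the other.

Counted from the minimum at the reactant end of the path, the energies are electronic, at B3LYP-D3(BJ)/def2-SVP in the gas phase; how far a bond has come is measured by the share made of its change in Wiberg bond order from end to end of the path. The step has a barrier of 28.1 kcal/mol and a reaction energy of +4.2 kcal/mol. At the saddle point C7-N9 measures 2.02 Å (bond order 0.52) and C7-N1 measures 1.72 Å (bond order 0.68). On the mean the two breaking bonds have come 36% of their way at the saddle point; the 54 steps of its class computed alike show a median of 37%, eight of ten between 31% and 42%: this step lies inside that span. These steps split at their median reaction energy, +2.2 kcal/mol: the half with the lower reaction energies has its saddle points at a median of 35%, the other half at 41%: in this class the bonds have come less far at the saddle points of the steps with the lower reaction energies; this step is of the half with the higher reaction energies. Its class beside two others computed alike, in the order of their median reaction energies; each gives that median and the median of how far the bonds have come at the saddle points: 104 steps of the kind a 1,5-electrocyclisation of an N-vinyl nitrile imine: -39.9 kcal/mol, 26%; 53 steps of the kind a 1,3-dipolar cycloaddition of a diazo compound to an imine: -14.6 kcal/mol, 37%; this step's own class, 54 steps: +2.2 kcal/mol, 37%. On a next step of this step's class allow for 6 points to either side of the class's median: eight of ten or more of its steps lie within that; less far the lower that next step's reaction energy. With the geometries unchanged, a better level, ωB97M-V/def2-TZVP, gives this step a reaction energy of -1.1 kcal/mol. In electronic energy the step then lies too near zero to be called uphill or downhill. At ωB97M-V/def2-TZVP the median reaction energy for this step's class would be about -3 kcal/mol in place of +2.2 kcal/mol, so over half of the steps counted for it are downhill, not uphill. At ωB97M-V/def2-TZVP the median reaction energy for the 1,5-electrocyclisation of an N-vinyl nitrile imine would be about -51 kcal/mol in place of -39.9 kcal/mol.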